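Question: what does "the barrier" mean for the ring closure between `[CH2-][N+]#CCC` and `C=CSC`, and which numbers can carry that name?

Start from the drawn structures. In `CC[C:1]#[N+:3][CH2-:6]` the carbon C1 bears an ethyl group and is triply bonded to the positively charged N3, and N3 is joined to the negatively charged methylene carbon C6. In `CS[CH:9]=[CH2:2]` the carbon C9 carries the methylthio group, and C2 is an unsubstituted methylene end. C1-C9 forms and C6-C2 forms, so a ring closes. The product `CCC1=NCC[C@H]1SC` is a five-membered ring that holds a carbon-nitrogen double bond, with the methylthio group on the carbon next to the imine carbon.

The forecaster reasoned that a dipole of this kind has to bend on the way to the saddle point, but that its frontier orbitals should lie close to those of an alkene. It thought that sulfur lone-pair donation into the alkene would put the climb somewhat above that of a plain alkene. For the reaction energy the forecaster argued that two pi bonds would be traded for two sigma bonds, that a charge-separated partner would be consumed, and that the release should therefore be large.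

A convention comes before any energy: what follows is electronic energy at ωB97M-V/def2-TZVP on geometries from B3LYP-D3(BJ)/def2-SVP in the gas phase wherever nothing else is named, with each barrier counted from the separated molecules. For the saddle point the calculation finds a 7.4 kcal/mol barrier in electronic energy above the separated molecules at ωB97M-V/def2-TZVP//B3LYP-D3(BJ)/def2-SVP in the gas phase. The blind forecast of 10.0 kcal/mol for the barrier in electronic energy above the separated molecules at ωB97M-V/def2-TZVP//B3LYP-D3(BJ)/def2-SVP in the gas phase was 2.6 kcal/mol too high. On the energy of the whole step, the blind forecast of -58.0 kcal/mol for the reaction energy in electronic energy between the separate, relaxed molecules of the two sides at ωB97M-V/def2-TZVP//B3LYP-D3(BJ)/def2-SVP in the gas phase was 19.5 kcal/mol too high.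

Now the kinds of energy. With the vibrational ground level included, going from electronic energy to electronic energy with zero-point energy at B3LYP-D3(BJ)/def2-SVP in the gas phase moves the barrier, counted from the separated molecules, by 1.0 kcal/mol, which counts as about the same. Next, going from electronic energy to enthalpy at B3LYP-D3(BJ)/def2-SVP in the gas phase moves the barrier, counted from the separated molecules, by 0.6 kcal/mol, which counts as about the same. The following kind is another matter: going from electronic energy to free energy (harmonic, 1 atm) at B3LYP-D3(BJ)/def2-SVP in the gas phase raises the barrier, counted from the separated molecules, by 12.9 kcal/mol. The same saddle point then stands as a 20.3 kcal/mol barrier in free energy (harmonic, 1 atm) above the separated molecules at ωB97M-V/def2-TZVP//B3LYP-D3(BJ)/def2-SVP in the gas phase.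

The treatment of low modes after Grimme lets the entropy of each vibration lie between that of a harmonic oscillator and that of a free rotor, closer to the rotor the softer the vibration is, while zero-point energy and enthalpy stay harmonic. Treated in this way, the step has a 21.2 kcal/mol barrier in free energy (low modes after Grimme, 1 atm) above the separated molecules at ωB97M-V/def2-TZVP//B3LYP-D3(BJ)/def2-SVP in the gas phase.

What remains is the standard state. With harmonic modes the computed value is an 18.4 kcal/mol barrier in free energy (harmonic, 1 M) above the separated molecules at ωB97M-V/def2-TZVP//B3LYP-D3(BJ)/def2-SVP in the gas phase, and with both changes at once it is a 19.3 kcal/mol barrier in free energy (low modes after Grimme, 1 M) above the separated molecules at ωB97M-V/def2-TZVP//B3LYP-D3(BJ)/def2-SVP in the gas phase.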